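Which groups sit on and next to the reacting atoms of `O=[C:1]1[C@@H:6]2[CH:7]=[CH:9][C@:4](C(F)(F)F)([O:11]1)[CH:8]=[C:10]2C(F)(F)F>>O=[C:1]=[O:11].FC(F)(F)[c:4]1[cH:9][cH:7][cH:6][c:10](C(F)(F)F)[cH:8]1`? C4 carries a trifluoromethyl group and the ring oxygen O11. C6 carries one hydrogen and the carbonyl carbon C1. C10, next to C6, carries the second trifluoromethyl group, and C8, next to C4, carries a hydrogen.

The step drawn here, read from left to right, is a retro-Diels-Alder loss of carbon dioxide from the bicyclic adduct of a 2-pyrone and an alkyne.

What is the molecule on the left? It is a bicyclic cyclic ester with C4 and C6 as its bridgeheads. Three bridges of two atoms each join them: C9 and C7, with a double bond between them; C8 and C10, also doubly bonded; and O11 and C1, the ester link, where C1 also holds the carbonyl oxygen. Any two of the bridges close a six-membered ring.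

What stands on the right? There are two molecules. One is carbon dioxide, in which C1 holds O11 and the carbonyl oxygen. The other is a benzene ring of six carbons, in the order C4, C9, C7, C6, C10, C8. Its two trifluoromethyl groups stand on C4 and C10, with C8 between them.

Which bonds are gone, and which are new? Two bonds break: C6-C1 and C4-O11. No pair of atoms unbonded on the left is bonded on the right. O11-C1 rises to a double bond. C6-C7, C6-C10, C9-C4 and C4-C8, all drawn single on the left, gain double-bond character in the benzene ring.

All energies are electronic energies in the gas phase; one set of geometries, optimised at B3LYP-D3(BJ)/def2-SVP, serves both levels; a reaction energy is the difference between the separate, relaxed molecules of the two sides. This step's reaction energy reads -50.3 kcal/mol at B3LYP-D3(BJ)/def2-SVP and -56.5 kcal/mol at B3LYP-D3(BJ)/def2-TZVP: the reaction energy shifts by -6.2 kcal/mol. Over 367 counted steps of this class, shifts run from -6.1 kcal/mol to -4.8 kcal/mol in eight cases of ten, with a median of -5.2 kcal/mol; among those counted, this step lies under that span. For a further step in this class, the estimate of the reaction energy at B3LYP-D3(BJ)/def2-TZVP is the value at B3LYP-D3(BJ)/def2-SVP less 5.2 kcal/mol; 0.9 kcal/mol is the margin, that span's farthest reach from its median; the margin is on the shift between the two levels alone, not on how accurate either level is. Worked on this step, -50.3 kcal/mol less 5.2 kcal/mol makes -55.5 kcal/mol; the value computed at B3LYP-D3(BJ)/def2-TZVP is -56.5 kcal/mol, a gap of 1.0 kcal/mol, outside the margin. On the same geometries the more reliable ωB97M-V/def2-TZVP gives this step a reaction energy of -46.2 kcal/mol.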